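`CC(=O)O/[CH:7]=[CH:6]\[CH:5]=[CH2:1].FC(F)[CH:9]=[O:4]`

Look first at what sits on the reacting atoms. An acetoxy group sits on C7, at one end of a chain of four carbons, and C1 at the other end is a bare methylene end. In the smaller molecule, a difluoromethyl group sits on the carbonyl carbon C9, and O4 is the carbonyl oxygen. Here is the step as drawn: `CC(=O)O/[CH:7]=[CH:6]\[CH:5]=[CH2:1].FC(F)[CH:9]=[O:4]>>CC(=O)O[C@@H:7]1[CH:6]=[CH:5][CH2:1][O:4][C@H:9]1C(F)F`.

The step drawn here, read from left to right, is a hetero-Diels-Alder reaction of a diene with a heterodienophile.

What must change? You can read that off the drawing. C7-C9 forms and C1-O4 forms. C6-C5 rises to a double bond. C7-C6 drops to a single bond, C5-C1 drops to a single bond and C9-O4 drops to a single bond. The product is a six-membered ring.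

How high would you put the barrier from these structures alone? The forecaster reasoned that the acetoxy oxygen would raise the occupied frontier orbital of the diene. It reasoned that the two fluorine atoms should lower the empty orbital of the carbonyl and make C9 strongly electrophilic. It judged that joining C1 to oxygen would give a poorer orbital match than the other pairing. It also reasoned that a carbonyl partner should need a higher barrier than an alkene partner. And the energy of the reaction? The forecaster reasoned that trading two pi bonds for two new sigma bonds should release energy. It expected less release than from an all-carbon ring closure because the strong carbonyl pi bond would be lost.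

Now to the calculation. Unless something else is named, an energy here is an electronic energy at ωB97M-V/def2-TZVP on geometries from B3LYP-D3(BJ)/def2-SVP in the gas phase and a barrier is counted from the separated molecules. For this saddle point you get a barrier of 23.5 kcal/mol at ωB97M-V/def2-TZVP//B3LYP-D3(BJ)/def2-SVP in the gas phase, in electronic energy, above the separated molecules.

The blind forecast of 23.0 kcal/mol for the barrier in electronic energy above the separated molecules at ωB97M-V/def2-TZVP//B3LYP-D3(BJ)/def2-SVP in the gas phase lies 0.5 kcal/mol under the calculated value and counts as a hit.

What does the choice of level do to that number? Level after level on the same structures (the saddle point and the minima on both sides, from B3LYP-D3(BJ)/def2-SVP), the barrier in electronic energy above the separated molecules in the gas phase reads 17.1 kcal/mol at B3LYP-D3(BJ)/def2-SVP, 23.3 kcal/mol at M06-2X/def2-TZVP, 15.2 kcal/mol at PBE0-D3(BJ)/def2-SVP, 26.0 kcal/mol at ωB97X-D/def2-TZVP and 23.5 kcal/mol at ωB97M-V/def2-TZVP. Now measure three of these against the level that supplied the geometries. From B3LYP-D3(BJ)/def2-SVP to M06-2X/def2-TZVP//B3LYP-D3(BJ)/def2-SVP the barrier, counted from the separated molecules, rises by 6.2 kcal/mol; both barriers are in electronic energy in the gas phase. Next, from B3LYP-D3(BJ)/def2-SVP to PBE0-D3(BJ)/def2-SVP//B3LYP-D3(BJ)/def2-SVP the barrier, counted from the separated molecules, falls by 1.9 kcal/mol; both barriers are in electronic energy in the gas phase. Then, from B3LYP-D3(BJ)/def2-SVP to ωB97X-D/def2-TZVP//B3LYP-D3(BJ)/def2-SVP the barrier, counted from the separated molecules, rises by 8.9 kcal/mol; both barriers are in electronic energy in the gas phase.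

And what if you surround the molecules with a continuum? Going from the gas phase to a conductor-like polarizable continuum model of acetonitrile at B3LYP-D3(BJ)/def2-SVP, in electronic energy, moves the barrier, counted from the separated molecules, by 0.7 kcal/mol: the two values count as about the same. Next, going from the gas phase to the SMD (solvation model based on density) continuum model of acetonitrile at B3LYP-D3(BJ)/def2-SVP, in electronic energy, moves the barrier, counted from the separated molecules, by 0.2 kcal/mol: the two values count as about the same. Then, going from the gas phase to a conductor-like polarizable continuum model of toluene at B3LYP-D3(BJ)/def2-SVP, in electronic energy, moves the barrier, counted from the separated molecules, by 0.4 kcal/mol: the two values count as about the same. Finally, going from the gas phase to the SMD (solvation model based on density) continuum model of toluene at B3LYP-D3(BJ)/def2-SVP, in electronic energy, moves the barrier, counted from the separated molecules, by 0.2 kcal/mol: the two values count as about the same.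

Where does the step lead? The path ends with a -27.7 kcal/mol reaction energy at ωB97M-V/def2-TZVP//B3LYP-D3(BJ)/def2-SVP in the gas phase, in electronic energy, between the minima at the two ends of the path. You also get a -23.7 kcal/mol reaction energy at B3LYP-D3(BJ)/def2-SVP in the gas phase, in electronic energy, between the minima at the two ends of the path. The calculation finds a -31.9 kcal/mol reaction energy at ωB97M-V/def2-TZVP//B3LYP-D3(BJ)/def2-SVP in the gas phase, in electronic energy, between the separate, relaxed molecules of the two sides.

The blind forecast of -18.0 kcal/mol for the reaction energy in electronic energy between the separate, relaxed molecules of the two sides at ωB97M-V/def2-TZVP//B3LYP-D3(BJ)/def2-SVP in the gas phase lies 13.9 kcal/mol over the calculated value.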